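Let's begin at the board with two molecules and see what sits on the reacting atoms. In `CO[CH:2]=[C:7]=O`, C2 carries a methoxy group and one hydrogen, and its neighbour C7 is the central carbon of the ketene. In `COC(C)=[C:9]=[O:5]`, C9 is the central carbon and holds O5, and the carbon next to C9 carries a methoxy group and a methyl group. Now look at the product, `CO/C(C)=[C:9]1\[C@@H:2](OC)[C:7](=O)[O:5]1`. C2-C9 forms and C7-O5 forms. C2-C7 drops to a single bond, and so does C9-O5. The product holds a four-membered ring, and the former carbon next to C9 stays outside it, joined to the ring by a double bond. The step drawn here, read from left to right, is a [2+2] cycloaddition of two ketenes to a 4-alkylidene beta-lactone (the diketene type).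

What do you quote as the barrier of this step? Counted from where? And what happens to that number when you keep the structures and change the level of theory? You need a convention before any energy: unless something else is named, an energy here is an electronic energy at ωB97M-V/def2-TZVP on geometries from B3LYP-D3(BJ)/def2-SVP in the gas phase, and a barrier is counted from the separated molecules. On that footing the step has a barrier of 8.4 kcal/mol in electronic energy above the separated molecules at ωB97M-V/def2-TZVP//B3LYP-D3(BJ)/def2-SVP in the gas phase.

Where else can you start counting? The same saddle point also has a barrier of 11.8 kcal/mol in electronic energy above the complex of the two partners at ωB97M-V/def2-TZVP//B3LYP-D3(BJ)/def2-SVP in the gas phase. Now go to the method that produced the structures, and compare the two starting points there. Counted from the complex of the two partners the barrier in electronic energy at B3LYP-D3(BJ)/def2-SVP in the gas phase is 5.9 kcal/mol higher than counted from the separated molecules. Keep basis-set superposition in mind: with a double-zeta basis, partners that sit close use each other's basis functions, so the complex and the saddle point both come out a few kcal/mol too low relative to the separated molecules.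

Next, leave the starting point alone and turn to the method. What does each one give for the same saddle point? In the calculation, keeping the structures of the saddle point and of the minima on both sides as B3LYP-D3(BJ)/def2-SVP gave them, the barrier in electronic energy above the separated molecules in the gas phase is 4.4 kcal/mol at B3LYP-D3(BJ)/def2-SVP, 5.6 kcal/mol at M06-2X/6-31G(d), 5.5 kcal/mol at PBE0-D3(BJ)/def2-TZVP, 9.7 kcal/mol at ωB97X-D/6-311+G(d,p) and 8.4 kcal/mol at ωB97M-V/def2-TZVP. How does each shift look, taken one at a time? Set against B3LYP-D3(BJ)/def2-SVP, M06-2X/6-31G(d)//B3LYP-D3(BJ)/def2-SVP raises the barrier, counted from the separated molecules, by 1.2 kcal/mol, both in electronic energy in the gas phase. Next, set against B3LYP-D3(BJ)/def2-SVP, PBE0-D3(BJ)/def2-TZVP//B3LYP-D3(BJ)/def2-SVP raises the barrier, counted from the separated molecules, by 1.1 kcal/mol, both in electronic energy in the gas phase. Then, set against B3LYP-D3(BJ)/def2-SVP, ωB97X-D/6-311+G(d,p)//B3LYP-D3(BJ)/def2-SVP raises the barrier, counted from the separated molecules, by 5.3 kcal/mol, both in electronic energy in the gas phase.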